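Let us start with what the drawing shows. The reactant is `CCC(C)(O)NC(C)=O`, and with labels it reads `CC[C:7](C)([OH:1])[NH:3][C:4](C)=O`. C7 carries four different things: an ethyl group, a methyl group, the hydroxyl oxygen O1 and the nitrogen N3. N3 keeps one hydrogen and is acylated: its other neighbour is C4, which bears a methyl group and a doubly bonded oxygen. O1 and C4 are thus both one atom away from the C7-N3 link, and O1, C7, N3 and C4 are the four atoms that make up the ring at the transition state.

On the product side we have `C[C:4](=O)[OH:1]` and `[H]/[N:3]=[C:7](\C)CC`. Reading across, C4-O1 forms. N3-C4 breaks. C7-O1 breaks. C7-N3 rises to a double bond. The hydrogen on O1 stays on O1 and the hydrogen on N3 stays on N3, so only heavy atoms change partners.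

What would one say with nothing but this drawing? The forecaster reasoned that the step should obey the logic of acyl substitution. It reasoned that O1 would attack C4 while the nitrogen was still attached, and that N3 would leave only once C4 had become pyramidal. From this the forecaster concluded that C4-O1 would change before N3-C4. The forecaster pictured one transition state but a path in two stages, an addition followed by the double cleavage. The forecaster judged the two sides to be roughly balanced in energy, so the transition state should be central. For the height, the forecaster argued that a small cyclic arrangement in which several bonds reorganise should be costly to reach. The forecaster reasoned that a neutral hydroxyl group attacking a neutral amide should add to that cost.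

Now we walk the path. Two conventions go on the board before anything else: unless something else is named, an energy here is an electronic energy at B3LYP-D3(BJ)/def2-SVP in the gas phase, and a barrier is counted from the minimum at the reactant end of the path. Also, the charges are IAO charges and the bond orders are of Wiberg's kind, in the IAO basis.

The place to look on the way up is the four-atom ring itself, with all three single bonds side by side: 24% into the stretch of the path in which the bonds change, the electronic energy at B3LYP-D3(BJ)/def2-SVP in the gas phase stands at 28.8 kcal/mol above the minimum at the reactant end of the path; C4-O1 is 2.05 Å long (bond order 0.13), N3-C4 is 1.48 Å long (0.94), C7-O1 is 1.57 Å long (0.84).

Next we ask how high the top is. At the saddle point we arrive at a barrier in electronic energy above the minimum at the reactant end of the path at B3LYP-D3(BJ)/def2-SVP in the gas phase that comes to 55.7 kcal/mol. A single-point check on the same geometry yields a barrier in electronic energy above the minimum at the reactant end of the path at ωB97M-V/def2-TZVP//B3LYP-D3(BJ)/def2-SVP in the gas phase that comes to 56.6 kcal/mol. On the height, then, the blind forecast of 38.0 kcal/mol for the barrier in electronic energy above the minimum at the reactant end of the path at B3LYP-D3(BJ)/def2-SVP in the gas phase was 17.7 kcal/mol too low.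

Where does that top lie? The transition state comes at 57% of the stretch of the path in which the bonds change. The blind forecast that the transition state would be central holds: judged by how far the bond changes have come, the transition state is central.

Which bond goes when? Here we can write down one mark per bond. C7-O1 reaches half of its change at 49% of the stretch of the path in which the bonds change, and C4-O1 reaches half of its change at 56% of that stretch. For the amide link, N3-C4 reaches half of its change at 61% of that stretch. Concerning the sequence, the blind forecast that C4-O1 would change before N3-C4 along the path stays open: the calculation does not settle it. There is one thing we can note at the saddle point: at the transition state, N3-C4 is less advanced than C7-O1.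

Then we look at the far end, where the acid and the imine are taking leave of each other, and check the same three distances again: 99% into the stretch of the path in which the bonds change, the electronic energy at B3LYP-D3(BJ)/def2-SVP in the gas phase stands at 24.4 kcal/mol above the minimum at the reactant end of the path; C4-O1 is 1.38 Å long (bond order 1.01), N3-C4 is 2.23 Å long (0.09), C7-O1 is 2.47 Å long (0.01).

That leaves the profile as a whole, and as to its form, the blind forecast that the path would run in two stages does not hold: the path has a single stage.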